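`C[C:2]#[N+:3][N-:5][C:8](c1ccccc1)=[CH2:1]`

The bonds to be made and broken between C1, C2, N3, N5 and C8 stand in `C[C:2]#[N+:3][N-:5][C:8](c1ccccc1)=[CH2:1]>>C[C:2]1=[N:3][N:5]=[C:8](c2ccccc2)[CH2:1]1`. As drawn, from left to right, this step is a 1,5-electrocyclisation of an N-vinyl nitrile imine. The reactant, `[CH2:1]=[C:8]([N-:5][N+:3]#[C:2]C)c1ccccc1`, is an open chain whose reacting atoms run in the order C2, N3, N5, C8, C1. C2 carries a methyl group and is joined to N3 by a triple bond. N3 bears the formal positive charge and its neighbour N5 the formal negative charge. N5 is singly bonded to both N3 and C8. C8 carries a phenyl group and a double bond to C1, the methylene end of the chain, which bears two hydrogens. C2-C1 forms between the two ends of this chain, and it is the one new bond; as drawn, nothing breaks outright. C8-C1 drops to a single bond. N5-C8 rises to a double bond. C2-N3 goes from the triple bond of the reactant to a double bond. N5-N3 is drawn as a single bond on both sides. Hydrogen stays where it is, and the methyl and phenyl groups stay on their carbons. The product, `C[C:2]1=[N:3][N:5]=[C:8](c2ccccc2)[CH2:1]1`, is a five-membered ring of C2, N3, N5, C8 and C1 that carries no formal charges, with C1 as a ring methylene joined to both C2 and C8, and with a carbon-nitrogen double bond at each of those two neighbours. Gas phase, electronic energies, barriers from the reactant at its lowest located minimum; the geometries come from B3LYP-D3(BJ)/def2-SVP. 17.7 kcal/mol at M06-2X/def2-TZVP, 13.8 kcal/mol at ωB97M-V/def2-TZVP: this step's barrier moves by -3.9 kcal/mol between the two. Its class, 52 steps computed alike, has a median of -4.8 kcal/mol for that change, with eight of ten from -5.1 kcal/mol to -3.7 kcal/mol: this step lies inside that span. What to allow for on a next step of this class computed alike: 1.1 kcal/mol around the barrier at M06-2X/def2-TZVP with the class's median added, as in eight of ten or more of these steps. For this step too the sum came within the allowance: 12.9 kcal/mol, 0.9 kcal/mol from its barrier at ωB97M-V/def2-TZVP; with nothing added the two barriers lie 3.9 kcal/mol apart; this step is itself among the 52 steps counted.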